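`CS[C:10]1=[C:2](C)[C@H:11]2[N:8]=[N:9][C@:4]1(C)[N:1]=[N:5]2`

The structures as drawn place the substituents around the reacting atoms. The bridgehead C4 carries a methyl group, and the bridgehead C11 carries a hydrogen. Three two-atom bridges link these bridgeheads: C10 and C2 joined by a carbon-carbon double bond, N8 and N9 joined by a nitrogen-nitrogen double bond, and N1 and N5 joined by another. C10, attached to C4, bears the methylthio group, and C2, attached to C11, bears a methyl group.

The step as drawn is `CS[C:10]1=[C:2](C)[C@H:11]2[N:8]=[N:9][C@:4]1(C)[N:1]=[N:5]2>>CS[c:10]1[c:4](C)[n:9][n:8][cH:11][c:2]1C.[N:5]#[N:1]`. The step drawn here, read from left to right, is a retro-Diels-Alder loss of dinitrogen from the bicyclic adduct of an azine and an alkyne. Two bonds break, C4-N1 and N5-C11, and N1 and N5 leave as a molecule of their own. C4, C10, C2, C11, N8 and N9 remain as a six-membered ring.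

From these structures the forecaster reasoned that two gains would add up in the reaction energy. It reasoned that the remaining ring would become aromatic. The forecaster argued that the triple bond of the departing nitrogen molecule would replace a double bond and two carbon-nitrogen single bonds. For the barrier, the forecaster pictured the bridging azo group as pre-organized for extrusion. It thought that C4-N1 and N5-C11 would be weak bonds to break. The forecaster judged that the methylthio and methyl groups would matter little to the barrier.

From here on, energies are given in electronic energy at ωB97M-V/def2-TZVP//B3LYP-D3(BJ)/def2-SVP in the gas phase and a barrier is counted from the reactant at its lowest located minimum, unless something else is named. How high does the saddle point stand? The calculation gives a barrier of 2.4 kcal/mol at ωB97M-V/def2-TZVP//B3LYP-D3(BJ)/def2-SVP in the gas phase, in electronic energy, above the reactant at its lowest located minimum. The blind forecast of 11.0 kcal/mol for the barrier in electronic energy above the reactant at its lowest located minimum at ωB97M-V/def2-TZVP//B3LYP-D3(BJ)/def2-SVP in the gas phase was 8.6 kcal/mol too high.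

From where else can the count begin? A second starting point yields a barrier of 2.4 kcal/mol at ωB97M-V/def2-TZVP//B3LYP-D3(BJ)/def2-SVP in the gas phase, in electronic energy, above the minimum at the reactant end of the path.

Turning to the level of theory, the barrier in electronic energy above the reactant at its lowest located minimum in the gas phase, always with the saddle point and the minima on both sides as optimised at B3LYP-D3(BJ)/def2-SVP, comes to 1.4 kcal/mol at B3LYP-D3(BJ)/def2-SVP, 1.4 kcal/mol at B3LYP/6-31G(d), 1.9 kcal/mol at M06-2X/6-311+G(d,p), 2.6 kcal/mol at PBE0-D3(BJ)/def2-TZVP and 2.4 kcal/mol at ωB97M-V/def2-TZVP. Taken one at a time, in electronic energy in the gas phase, the change from B3LYP-D3(BJ)/def2-SVP to B3LYP/6-31G(d)//B3LYP-D3(BJ)/def2-SVP moves the barrier, counted from the reactant at its lowest located minimum, by 0.0 kcal/mol: the two values count as about the same. Likewise, in electronic energy in the gas phase, the change from B3LYP-D3(BJ)/def2-SVP to M06-2X/6-311+G(d,p)//B3LYP-D3(BJ)/def2-SVP moves the barrier, counted from the reactant at its lowest located minimum, by 0.5 kcal/mol: the two values count as about the same. In the last comparison, in electronic energy in the gas phase, the change from B3LYP-D3(BJ)/def2-SVP to PBE0-D3(BJ)/def2-TZVP//B3LYP-D3(BJ)/def2-SVP raises the barrier, counted from the reactant at its lowest located minimum, by 1.2 kcal/mol.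

Continuum media come at the end of the comparison. Going from the gas phase to a conductor-like polarizable continuum model of acetonitrile at B3LYP-D3(BJ)/def2-SVP, in electronic energy, moves the barrier, counted from the reactant at its lowest located minimum, by 0.1 kcal/mol: the two values count as about the same, and going from the gas phase to the SMD (solvation model based on density) continuum model of acetonitrile at B3LYP-D3(BJ)/def2-SVP, in electronic energy, moves the barrier, counted from the reactant at its lowest located minimum, by 0.2 kcal/mol: the two values count as about the same. For the second solvent, going from the gas phase to a conductor-like polarizable continuum model of toluene at B3LYP-D3(BJ)/def2-SVP, in electronic energy, moves the barrier, counted from the reactant at its lowest located minimum, by 0.1 kcal/mol: the two values count as about the same, and going from the gas phase to the SMD (solvation model based on density) continuum model of toluene at B3LYP-D3(BJ)/def2-SVP, in electronic energy, moves the barrier, counted from the reactant at its lowest located minimum, by 0.1 kcal/mol: the two values count as about the same.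

What remains is where the step leads. The path ends with a -61.7 kcal/mol reaction energy at ωB97M-V/def2-TZVP//B3LYP-D3(BJ)/def2-SVP in the gas phase, in electronic energy, between the minima at the two ends of the path. The optimisation level yields a -60.7 kcal/mol reaction energy at B3LYP-D3(BJ)/def2-SVP in the gas phase, in electronic energy, between the minima at the two ends of the path. Full separation brings a -59.4 kcal/mol reaction energy at ωB97M-V/def2-TZVP//B3LYP-D3(BJ)/def2-SVP in the gas phase, in electronic energy, between the separate, relaxed molecules of the two sides. The blind forecast of -62.0 kcal/mol for the reaction energy in electronic energy between the separate, relaxed molecules of the two sides at ωB97M-V/def2-TZVP//B3LYP-D3(BJ)/def2-SVP in the gas phase was 2.6 kcal/mol too low.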